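The question is what "the barrier" of this step means when one saddle point can be quoted as several numbers.

In `O=[N+]([O-])c1ccc([N:6]=[N+:1]=[N-:4])cc1.NC(=O)[CH:8]=[CH2:3]>>NC(=O)[C@@H:8]1[N:4]=[N:1][N:6](c2ccc([N+](=O)[O-])cc2)[CH2:3]1`, the azide chain runs N6, N1, N4; N6 carries an aryl ring with a nitro group para to it. The amide group sits on C8, and C3 is a bare methylene end. The bonds N6-C3 and N4-C8 form, and C3-C8 and N6-N1 each drop to a single bond. The new ring holds five atoms: N6, N1, N4, C8 and C3.

The step drawn here, read from left to right, is a 1,3-dipolar cycloaddition of an azide to an alkene.

From the structures one would expect the amide on C8 to lower the empty orbital of the alkene. The forecaster reasoned that the azide would donate from its filled orbital into that empty one. The nitro group should make the azide a poorer donor and offset part of that acceleration. The forecaster guessed the barrier from this balance. The forecaster reasoned that two pi bonds were traded for two sigma bonds, and it expected a strongly exothermic step. It thought that the lost conjugation of the amide with the alkene would take back part of the gain.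

For the numbers, the level is ωB97M-V/def2-TZVP//B3LYP-D3(BJ)/def2-SVP in the gas phase and the energies are given in electronic energy, unless something else is named; a barrier is counted from the separated molecules. The calculation gives a 16.0 kcal/mol barrier in electronic energy above the separated molecules at ωB97M-V/def2-TZVP//B3LYP-D3(BJ)/def2-SVP in the gas phase. The blind forecast of 22.0 kcal/mol for the barrier in electronic energy above the separated molecules at ωB97M-V/def2-TZVP//B3LYP-D3(BJ)/def2-SVP in the gas phase came out 6.0 kcal/mol too high.

The other kinds of energy form a ladder above this same saddle point. Its next rung is a 17.2 kcal/mol barrier in electronic energy with zero-point energy above the separated molecules at ωB97M-V/def2-TZVP//B3LYP-D3(BJ)/def2-SVP in the gas phase. The enthalpy of activation is the difference in heat content between the saddle point and the starting state, which adds zero-point energy, thermal energy and the pressure-volume term to the electronic energy. That rung stands as a 16.7 kcal/mol barrier in enthalpy above the separated molecules at ωB97M-V/def2-TZVP//B3LYP-D3(BJ)/def2-SVP in the gas phase. Then comes a 29.4 kcal/mol barrier in free energy (harmonic, 1 atm) above the separated molecules at ωB97M-V/def2-TZVP//B3LYP-D3(BJ)/def2-SVP in the gas phase. A separate treatment of the low modes brings a 30.8 kcal/mol barrier in free energy (low modes after Grimme, 1 atm) above the separated molecules at ωB97M-V/def2-TZVP//B3LYP-D3(BJ)/def2-SVP in the gas phase. A change of standard state brings a 27.5 kcal/mol barrier in free energy (harmonic, 1 M) above the separated molecules at ωB97M-V/def2-TZVP//B3LYP-D3(BJ)/def2-SVP in the gas phase and a 28.9 kcal/mol barrier in free energy (low modes after Grimme, 1 M) above the separated molecules at ωB97M-V/def2-TZVP//B3LYP-D3(BJ)/def2-SVP in the gas phase.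

The count can also start from the minimum that the two partners form on meeting, at the reactant end of the path. This second count gives a 22.4 kcal/mol barrier in electronic energy above the complex of the two partners at ωB97M-V/def2-TZVP//B3LYP-D3(BJ)/def2-SVP in the gas phase. Beside it stand a 21.7 kcal/mol barrier in enthalpy above the complex of the two partners at ωB97M-V/def2-TZVP//B3LYP-D3(BJ)/def2-SVP in the gas phase and a 24.2 kcal/mol barrier in free energy (low modes after Grimme, 1 atm) above the complex of the two partners at ωB97M-V/def2-TZVP//B3LYP-D3(BJ)/def2-SVP in the gas phase.

How far apart do the two starting points lie? Counted from the complex of the two partners the barrier in electronic energy at B3LYP-D3(BJ)/def2-SVP in the gas phase is 8.9 kcal/mol higher than counted from the separated molecules. Keep basis-set superposition in mind: with a double-zeta basis, partners that sit close use each other's basis functions, so the complex and the saddle point both come out a few kcal/mol too low relative to the separated molecules.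

Where does the step lead? In the calculation it first comes to a -23.5 kcal/mol reaction energy in electronic energy between the minima at the two ends of the path at B3LYP-D3(BJ)/def2-SVP in the gas phase. Next comes a -27.3 kcal/mol reaction energy in electronic energy between the minima at the two ends of the path at ωB97M-V/def2-TZVP//B3LYP-D3(BJ)/def2-SVP in the gas phase. The final figure is a -33.8 kcal/mol reaction energy in electronic energy between the separate, relaxed molecules of the two sides at ωB97M-V/def2-TZVP//B3LYP-D3(BJ)/def2-SVP in the gas phase. The blind forecast of -34.0 kcal/mol for the reaction energy in electronic energy between the separate, relaxed molecules of the two sides at ωB97M-V/def2-TZVP//B3LYP-D3(BJ)/def2-SVP in the gas phase came out 0.2 kcal/mol too low, which counts as a hit.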